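`F[C:7](=[CH2:8])[CH:6]=[O:3].CCO[CH:4]=[CH2:5]`

Fluorine sits on C7 and an ethoxy group on C4 in the step as drawn: `F[C:7](=[CH2:8])[CH:6]=[O:3].CCO[CH:4]=[CH2:5]>>CCO[C@H:4]1[O:3][CH:6]=[C:7](F)[CH2:8][CH2:5]1`. The step drawn here, read from left to right, is a hetero-Diels-Alder reaction of a heterodiene with an alkene.

The heterodiene `[CH2:8]=[C:7](F)[CH:6]=[O:3]` is an unsaturated aldehyde, its four-atom chain running O3, C6, C7, C8. O3 is the carbonyl oxygen; C6 is the aldehyde carbon and bears one hydrogen; C7 carries the fluorine and stands between C6 and C8; C8 is a methylene end with two hydrogens. The alkene `[CH2:5]=[CH:4]OCC` is ethyl vinyl ether: its C4 carries one hydrogen and the ethoxy oxygen, and its C5 is a methylene end. No other substituent stands on any of the six reacting atoms.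

Two bonds form between the two molecules. C8-C5 forms, joining the two methylene ends. O3-C4 forms, joining the carbonyl oxygen to the carbon that bears the ethoxy group. Within the heterodiene, C6-O3 drops to a single bond and C8-C7 drops to a single bond, while C7-C6 rises to a double bond. Within the alkene, C5-C4 drops to a single bond.

The product `CCO[C@@H:4]1[CH2:5][CH2:8][C:7](F)=[CH:6][O:3]1` contains a new six-membered ring of O3, C4, C5, C8, C7 and C6. C4 now bears two oxygens, O3 and the ethoxy oxygen, along with one hydrogen, and is a stereocentre as drawn; C5 and C8 are ring methylene groups; the fluorine stands on C7, at one end of the ring's double bond, whose other end, C6, bears O3.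

Barriers from the separated molecules, in electronic energy, in the gas phase, on geometries optimised at B3LYP-D3(BJ)/def2-SVP. 12.2 kcal/mol at B3LYP-D3(BJ)/def2-SVP, 20.5 kcal/mol at ωB97M-V/def2-TZVP: this step's barrier moves by +8.3 kcal/mol between the two. Eight of ten of the 153 steps of its class computed alike show a move between +6.2 kcal/mol and +8.0 kcal/mol, with a median of +7.1 kcal/mol: this step lies over the upper end of that span. For a next step of this class computed alike: add the class's median to the barrier at B3LYP-D3(BJ)/def2-SVP and allow for 0.9 kcal/mol: so near the sum came to the barrier at ωB97M-V/def2-TZVP in eight of ten or more of these steps. For this step the sum is 19.3 kcal/mol and the barrier at ωB97M-V/def2-TZVP 20.5 kcal/mol: 1.2 kcal/mol apart, outside the allowance.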